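The 3-fluorophenyl member: `Fc1cccc([N:5]=[N+:8]=[N-:1])c1.C[C:3](C)=[CH2:7]>>C[C:3]1(C)[N:1]=[N:8][N:5](c2cccc(F)c2)[CH2:7]1`

The methyl member: `C[N:5]=[N+:8]=[N-:1].C[C:3](C)=[CH2:7]>>C[N:5]1[N:8]=[N:1][C:3](C)(C)[CH2:7]1`

One class holds both reactions shown: taken from left to right as drawn, either one is a 1,3-dipolar cycloaddition of an azide to an alkene.

Both reactions start from the same alkene, with C3 carrying two methyl groups and C7 a plain methylene end, joined by the double bond C7-C3. Next to it, on the left-hand side of each reaction, stands an azide: an open chain of three nitrogens running N5, N8, N1, with a formal plus on N8 and a formal minus on N1. The right-hand side of each is one molecule, a ring of five atoms running N5, N8, N1, C3, C7 and back to N5. Two bonds are new there, N5-C7 and N1-C3. Nothing is cut outright, but two double bonds of the left-hand side are gone. C7-C3 drops to a single bond. N5-N8 drops to a single bond. The formal charges on N8 and N1 are gone as well.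

The one group changed sits on N5. In the 3-fluorophenyl member it is a benzene ring with a fluorine meta to N5; in the methyl member it is a methyl group. On each side the group is bonded directly to N5, an atom whose bonds change: on the left at the end of the azide chain, on the right on the ring nitrogen between N8 and C7. The fluorine itself stands further off, out on the benzene ring.

Only the kind of energy changes; level and medium stay B3LYP-D3(BJ)/def2-SVP and the gas phase; one definition serves both members: right-hand side less left-hand side, taken between the separate, relaxed molecules of the two sides; reaction energies are ranked with their signs, the more negative being the lower, and not ranked at 1.0 kcal/mol or less apart; structures are not part of the comparison: reactants and products are those of B3LYP-D3(BJ)/def2-SVP, and so are the harmonic frequencies; in the free energies the temperature is 298.15 K and each molecule is an ideal gas at 1 atm; a product that is one molecule has less free motion than the two reactants had, and only the free energy counts that loss of entropy.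

The 3-fluorophenyl member has a reaction energy of -29.4 kcal/mol in electronic energy, the methyl member one of -29.0 kcal/mol; neither is named as the lower, since 0.4 kcal/mol is too close to call.

In free energy the 3-fluorophenyl member shows a reaction energy of -12.9 kcal/mol, the methyl member one of -11.6 kcal/mol, so that the 3-fluorophenyl member lies 1.3 kcal/mol lower.

Run the methyl member's reaction forwards and the 3-fluorophenyl member's backwards, on paper: the energy of that exchange is the methyl member's reaction energy less the 3-fluorophenyl member's.

The step from electronic energy to free energy changes the reaction energy of the 3-fluorophenyl member by +16.5 kcal/mol and that of the methyl member by +17.4 kcal/mol; the difference reads +0.4 kcal/mol in electronic energy and +1.3 kcal/mol in free energy and so changes by 0.9 kcal/mol.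

For this class the count runs over 490 pairs, which draw on 505 reactions: 0.4 kcal/mol is the median size of a difference's change, 17.6 kcal/mol that of a reaction energy's shift; in eight pairs out of ten the change is 0.7 kcal/mol or less; a lower member is named in electronic energy in 350 pairs; in free energy that member stays lower in 320, gives way in 1, and the call is too close in 29; this pair was itself counted.

On a further pair from this class, carry the difference in electronic energy over unchanged; eight times out of ten the difference in free energy lies within 0.7 kcal/mol of that; the ranking is kept in 320 of 350 ranked pairs; single reaction energies are shifted at least twice as much, 17.6 kcal/mol against 0.4 kcal/mol in the median; the counts compare one setting with the other and give no verdict on the harmonic treatment.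

This pair's own difference changes by 0.9 kcal/mol between the two settings, outside the rule's 0.7 kcal/mol; in electronic energy no lower member can be named, while in free energy the 3-fluorophenyl member lies lower.

How often such an estimate holds was counted on some computed cases of the class; for further cases it may hold less often.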